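`[H]/N=[C:9](/C)[NH2:5].C[C:1](N)=[O:6]`

Student: How far does the computed barrier of this step depend on the level at which it is evaluated?

Tutor: Look at the ring of four atoms in which the bonds change at the saddle point: C1, N5, C9 and O6. The partners are the amidine `[H]/N=[C:9](/C)[NH2:5]` and the amide `C[C:1](N)=[O:6]`. In the amidine, N5 is the amino nitrogen on C9. In the amide, C1 is the carbonyl carbon and O6 its oxygen. The product is `[H]/N=[C:9](/C)[O:6][C:1](C)(N)[NH2:5]`. Reading it against the reactants tells what has to happen. C1-N5 forms, and O6-C9 forms. C9-N5 breaks, and C1-O6 drops to a single bond. The amino group has thus passed from C9 to C1, and the oxygen now bridges C1 and C9.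

Before any energy, the convention: the level is B3LYP-D3(BJ)/def2-SVP in the gas phase and the energies are given in electronic energy, unless something else is named; a barrier is counted from the separated molecules. The saddle point and the minima on both sides were optimised there, and the two further levels are single points on those structures.

What does leaving out the dispersion term in the level's name do to the barrier? What does going to the other functional with the other basis set do?

The shifts come before the barriers. For the one question, in electronic energy in the gas phase, the change from B3LYP-D3(BJ)/def2-SVP to B3LYP/def2-SVP//B3LYP-D3(BJ)/def2-SVP raises the barrier, counted from the separated molecules, by 6.1 kcal/mol. For the other, in electronic energy in the gas phase, the change from B3LYP-D3(BJ)/def2-SVP to M06-2X/def2-TZVP//B3LYP-D3(BJ)/def2-SVP raises the barrier, counted from the separated molecules, by 1.5 kcal/mol.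

Now the barriers themselves, in the same order of levels. At the geometry's own level the calculation finds a barrier of 53.5 kcal/mol in electronic energy above the separated molecules at B3LYP-D3(BJ)/def2-SVP in the gas phase. Next stands a barrier of 59.6 kcal/mol in electronic energy above the separated molecules at B3LYP/def2-SVP//B3LYP-D3(BJ)/def2-SVP in the gas phase. The third evaluation yields a barrier of 55.0 kcal/mol in electronic energy above the separated molecules at M06-2X/def2-TZVP//B3LYP-D3(BJ)/def2-SVP in the gas phase.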